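Start with the groups you can read off the drawing: `C[C:5](=[C:8](C)C)[NH:9][C:7](=O)O>>[H]/[N:9]=[C:5](/C)[C:8](C)(C)[C:7](=O)O`. Steps of two public data sets, computed anew, with the same pattern of forming, breaking and order-changing bonds between the same elements make up its class.

Take C5 and C8, the two ends of the carbon-carbon double bond in the reactant. C5 carries a methyl group and N9, while C8 carries two methyl groups. Neither carbon bears a hydrogen. What is on N9? You find one hydrogen, C5 and C7. And what is C7? It is the carbon of a carboxyl group, with a carbonyl oxygen and a hydroxyl group on it. The reactant is therefore a carbamic acid whose nitrogen stands on an alkene carbon. Read along the chain and you meet the four reacting atoms in turn: C8, C5, N9, C7.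

Which bonds change? The N9-C7 bond breaks, and the carboxyl group is lost from nitrogen. The C7-C8 bond forms, joining that same group to carbon. In the same step, N9-C5 rises to a double bond and C5-C8 drops to a single bond. At the saddle point, the reacting atoms form a ring of four atoms: C5, C8, C7 and N9.

What is new in the product, `[H]/[N:9]=[C:5](/C)[C:8](C)(C)[C:7](=O)O`? It is an imine: N9 now bears its hydrogen and a double bond to C5, and C5 keeps its methyl group. C8 is a quaternary carbon, bearing the carboxyl group beside its two methyl groups and C5.

On geometries from B3LYP-D3(BJ)/def2-SVP throughout: electronic energies in the gas phase, with barriers from the minimum at the reactant end of the path. The barrier of this step: 85.5 kcal/mol at M06-2X/def2-TZVP; 85.5 kcal/mol at ωB97M-V/def2-TZVP; the move, 0.0 kcal/mol. Among the 196 steps of its class computed alike the median move is -1.6 kcal/mol; between -2.2 kcal/mol and 0.0 kcal/mol lie eight of ten: this step lies at the upper edge of that span. What to allow for on a next step of this class computed alike: 1.6 kcal/mol around the barrier at M06-2X/def2-TZVP with the class's median added, as in eight of ten or more of these steps. For this step the sum is 83.9 kcal/mol and the barrier at ωB97M-V/def2-TZVP 85.5 kcal/mol: 1.6 kcal/mol apart, within the allowance; with nothing added the two barriers lie 0.0 kcal/mol apart; this step is itself among the 196 steps counted.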